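A: Start with the bonds. In `c1cncc([C@@H:5]([C:6]#[CH:7])[O:1][CH:8]=[CH2:9])c1` a new bond C9-C7 forms between the terminal carbon of the vinyl group and the terminal carbon of the alkyne. The bond O1-C5 breaks, and with it the ether link to the carbon that bears the pyridyl ring is lost.

B: And the bonds in between?

A: C8-O1 rises to a double bond and becomes the aldehyde. C5-C6 rises to a double bond. C9-C8 drops to a single bond. C6-C7 is a triple bond in the reactant and a double bond in the product, so C5, C6 and C7 end as an allene. The result is `c1cncc([CH:5]=[C:6]=[CH:7][CH2:9][CH:8]=[O:1])c1`.

B: Count the atoms that take part.

A: O1, C5, C6, C7, C9, C8. At the transition state the reacting atoms form a ring of six atoms.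

B: Then the open question is how high the saddle point lies. From where is it counted, and in which kind of energy?

A: That has to be fixed at the outset: energies are given in electronic energy at ωB97M-V/def2-TZVP//B3LYP-D3(BJ)/def2-SVP in the gas phase, unless something else is named, and a barrier is counted from the reactant at its lowest located minimum.

B: Good. And the climb itself?

A: For this rearrangement the calculation finds a barrier of 30.5 kcal/mol in electronic energy above the reactant at its lowest located minimum at ωB97M-V/def2-TZVP//B3LYP-D3(BJ)/def2-SVP in the gas phase.

B: One saddle point, one number. What do the other functionals make of the same geometries?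

A: Side by side, keeping the structures of the saddle point and of the minima on both sides as B3LYP-D3(BJ)/def2-SVP gave them, the barrier in electronic energy above the reactant at its lowest located minimum in the gas phase is 24.0 kcal/mol at B3LYP-D3(BJ)/def2-SVP, 31.5 kcal/mol at M06-2X/def2-TZVP, 31.7 kcal/mol at ωB97X-D/def2-SVP and 30.5 kcal/mol at ωB97M-V/def2-TZVP.

B: How large is each step away from the level that gave the geometry?

A: For one of them, going from B3LYP-D3(BJ)/def2-SVP to M06-2X/def2-TZVP//B3LYP-D3(BJ)/def2-SVP, in electronic energy in the gas phase, raises the barrier, counted from the reactant at its lowest located minimum, by 7.5 kcal/mol.

B: And the other?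

A: There, going from B3LYP-D3(BJ)/def2-SVP to ωB97X-D/def2-SVP//B3LYP-D3(BJ)/def2-SVP, in electronic energy in the gas phase, raises the barrier, counted from the reactant at its lowest located minimum, by 7.7 kcal/mol.

B: What does a surrounding continuum do to the barrier?

A: To begin with, going from the gas phase to a conductor-like polarizable continuum model of acetonitrile at B3LYP-D3(BJ)/def2-SVP, in electronic energy, moves the barrier, counted from the reactant at its lowest located minimum, by 0.3 kcal/mol, which counts as about the same.

B: And a second model of that solvent?

A: In that case, going from the gas phase to the SMD (solvation model based on density) continuum model of acetonitrile at B3LYP-D3(BJ)/def2-SVP, in electronic energy, moves the barrier, counted from the reactant at its lowest located minimum, by 0.6 kcal/mol, which counts as about the same.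

B: What does a second solvent do?

A: For the one model, going from the gas phase to a conductor-like polarizable continuum model of toluene at B3LYP-D3(BJ)/def2-SVP, in electronic energy, moves the barrier, counted from the reactant at its lowest located minimum, by 0.1 kcal/mol, which counts as about the same.

B: And the remaining model?

A: Here going from the gas phase to the SMD (solvation model based on density) continuum model of toluene at B3LYP-D3(BJ)/def2-SVP, in electronic energy, moves the barrier, counted from the reactant at its lowest located minimum, by 0.9 kcal/mol, which counts as about the same.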